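`CC[C@@:8]1(c2cc(F)cc(F)c2)[CH2:7][C:1](=O)[O:2]1>>CC[C:8](c1cc(F)cc(F)c1)=[CH2:7].O=[C:1]=[O:2]`

`CC[C@@:8]1(CC(=O)OC)[CH2:7][C:1](=O)[O:2]1>>CC[C:8](CC(=O)OC)=[CH2:7].O=[C:1]=[O:2]`

Taken from left to right as drawn, the one reaction is a loss of carbon dioxide from a beta-lactone ([2+2] cycloreversion to an alkene) and so is the other.

Each left-hand side contains the same four-membered lactone ring, and each right-hand side contains carbon dioxide beside an alkene. In the ring, O2 is bonded to the carbonyl carbon C1 and to the fully substituted carbon C8, while the methylene carbon C7 links C8 to C1. An ethyl group is attached to C8 in each member. One molecule stands on the left-hand side of each reaction and two stand on the right-hand side. In both reactions C7-C1 breaks and C8-O2 breaks, and the ring is gone. C7-C8 rises to a double bond, with C7 as the methylene end of the alkene. O2-C1 rises to a double bond, and C1 is the central carbon of carbon dioxide.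

The one group that is changed is the remaining substituent on C8. In the 3,5-difluorophenyl member it is a benzene ring, bonded to C8 through one ring carbon, with fluorine atoms at the two positions meta to that bond. In the (methoxycarbonyl)methyl member it is a methylene carbon bonded to C8 and bearing a methyl ester group. On the left-hand side the group stands directly on C8, a ring atom whose bonds change. On the right-hand side it stands on the same atom, now an alkene carbon. The fluorine atoms and the ester group lie beyond the carbon attached to C8.

Either member's reaction energy is a difference between the separate, relaxed molecules of the two sides: right-hand side less left-hand side; at neither level is a structure relaxed again: reactants and products stand as optimised at B3LYP-D3(BJ)/def2-SVP; which member has the lower, that is the more negative, reaction energy is said only for differences above 1.0 kcal/mol; the reaction energies compared are electronic ones, for the gas phase.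

At B3LYP-D3(BJ)/def2-SVP the reaction energy of the 3,5-difluorophenyl member is -7.7 kcal/mol and that of the (methoxycarbonyl)methyl member -5.1 kcal/mol, so that the 3,5-difluorophenyl member lies 2.6 kcal/mol lower.

For the reaction energy at B3LYP-D3(BJ)/def2-TZVP the calculation returns -13.8 kcal/mol for the 3,5-difluorophenyl member and -11.0 kcal/mol for the (methoxycarbonyl)methyl member; the 3,5-difluorophenyl member's reaction energy is the lower of the two, by 2.8 kcal/mol.

Run the (methoxycarbonyl)methyl member's reaction forwards and the 3,5-difluorophenyl member's backwards, on paper: the energy of that exchange is the (methoxycarbonyl)methyl member's reaction energy less the 3,5-difluorophenyl member's.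

The 3,5-difluorophenyl member's reaction energy shifts by -6.1 kcal/mol between B3LYP-D3(BJ)/def2-SVP and B3LYP-D3(BJ)/def2-TZVP; the (methoxycarbonyl)methyl member's shifts by -5.9 kcal/mol; the difference was +2.6 kcal/mol and becomes +2.8 kcal/mol: a change of 0.2 kcal/mol.

For this class the count runs over 196 pairs, which draw on 106 reactions: a reaction energy shifts by 5.7 kcal/mol in the median, a difference by 0.3 kcal/mol (sizes only); eight in ten differences change by 0.6 kcal/mol at most; 140 pairs can be ranked at B3LYP-D3(BJ)/def2-SVP, and at B3LYP-D3(BJ)/def2-TZVP the ranking is unchanged in 133, reversed in none and lost, as too close, in 7; this pair was itself counted.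

If the pair is a new one of this class, estimate the difference at B3LYP-D3(BJ)/def2-TZVP by the one at B3LYP-D3(BJ)/def2-SVP; eight times out of ten the two lie within 0.6 kcal/mol; the lower member stays the lower in 133 of 140 pairs that can be ranked; for a single reaction energy the median shift is 5.7 kcal/mol, two times the difference's 0.3 kcal/mol or more; agreement between the two settings is counted; the accuracy of either level is a separate matter.

The rule, applied to this pair, misses by 0.2 kcal/mol, within the 0.6 kcal/mol allowed; the 3,5-difluorophenyl member stays the lower member, at B3LYP-D3(BJ)/def2-SVP and at B3LYP-D3(BJ)/def2-TZVP.

How often such an estimate holds was counted on some computed cases of the class; for further cases it may hold less often.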